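The bonds at issue can be read straight from the labelled reaction `C=CC[N+:5](=[CH2:2])[O-:1].CCO[C:4]#[CH:3]>>C=CC[N:5]1[CH2:2][C:4](OCC)=[CH:3][O:1]1`. Two bonds form, C2-C4 and O1-C3, and each links one partner to the other. No bond breaks outright as drawn. What the drawing gives up is bond order: C2-N5 drops to a single bond and C4-C3 drops to a double bond.

Take the partners in turn. In the nitrone `C=CC[N+:5](=[CH2:2])[O-:1]`, N5 bears a formal positive charge and has three neighbours: the allyl group, the methylene carbon C2 and O1, which bears the formal negative charge. The chain O1, N5, C2 is therefore the unit that reacts at both its ends. In the alkyne `[CH:3]#[C:4]OCC`, C4 carries the ethoxy group and C3 carries the terminal hydrogen. The labels fix which end meets which: C2, the methylene end of the nitrone, joins C4, the carbon with the ethoxy group, and O1 joins the terminal carbon C3.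

The product `C=CC[N:5]1[CH2:2][C:4](OCC)=[CH:3][O:1]1` contains a five-membered ring that runs O1, N5, C2, C4, C3 and back to O1. Its one ring double bond lies between C4 and C3, with the ethoxy group on C4 and a hydrogen on C3. C2 is now a saturated methylene, and N5 and O1 bear no formal charge. The allyl group stays on N5, and its carbon-carbon double bond takes no part in the drawn change. C2-C4 and O1-C3 form in the same step. How high is the saddle point of that step?

Energies are electronic, at B3LYP-D3(BJ)/def2-SVP; the barrier is counted from the complex of the two partners; each number in a solvent rests on single points at the gas-phase geometries and is set against the gas phase; 0.5 kcal/mol or less counts as about the same. At the saddle point the reacting atoms form a ring of five atoms. For this step the calculation gives a barrier of 14.9 kcal/mol in the gas phase. The conductor-like model raises the barrier by 1.6 kcal/mol in acetonitrile and raises it by 0.8 kcal/mol in toluene. SMD raises the barrier by 0.6 kcal/mol in acetonitrile and leaves it unchanged to the tenth of a kcal/mol in toluene: the second counts as about the same as in the gas phase. The two continuum models part most for acetonitrile: SMD gives a barrier 1.0 kcal/mol lower than the conductor-like model. The charges are IAO charges. The labelled atoms are O1 and N5 of the nitrone, its methylene carbon C2, and the two alkyne carbons C3 and C4; at them C2-C4 and O1-C3 form, C2-N5 drops to a single bond and C4-C3 drops to a double bond. At the transition state the labelled atoms bear 0.30 e less charge, signs aside, than at the reactant end of the path. In every 100 steps computed alike whose labelled atoms bear over 0.10 e less charge, signs aside, at the transition state, acetonitrile in the conductor-like model lowers the barrier in 31, raises it in 33 and leaves it about the same in 36: this step belongs to the 33 with the higher barrier; in SMD acetonitrile raises this step's barrier.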